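Student: How high is the barrier for closing this ring, and how does the number move when the level of theory changes?

Tutor: Start with the ring of atoms in which the bonds change. At the saddle point the reacting carbons form a four-membered ring, and the forming bond also closes a ring of three atoms that runs through a spectator, the ring nitrogen. Now read the step from the structures: `C[c:2]1[c:5](N)[cH:1][nH][c:3]1O>>C[C:2]1=[C:5](N)[CH:1]2N[C:3]12O`. The reactant `C[c:2]1[c:5](N)[cH:1][nH][c:3]1O` is a five-membered ring with one nitrogen. C3 carries the hydroxyl group, C2 the methyl group, C5 the amino group, and C1 carries a hydrogen. Both C1 and C3 are joined to the ring nitrogen. In the product `C[C:2]1=[C:5](N)[CH:1]2N[C:3]12O` C1 and C3 are bonded to each other across the ring, so the new bond C3-C1 forms. With it the nitrogen, C1 and C3 make a small ring, fused to a four-membered ring of C1, C3, C2 and C5. In the product drawing the bond between C2 and C5 is a double bond, while C3-C2 and C5-C1 are drawn single.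

What does it cost to reach this saddle point, and where does the product lie? Before any figure, the convention: energies are given in electronic energy at B3LYP-D3(BJ)/def2-SVP in the gas phase, unless something else is named, and a barrier is counted from the minimum at the reactant end of the path. The saddle point and the minima on both sides of it were optimised at B3LYP-D3(BJ)/def2-SVP, and every other level is a single point on those geometries. The climb, as computed, is a barrier of 84.5 kcal/mol in electronic energy above the minimum at the reactant end of the path at B3LYP-D3(BJ)/def2-SVP in the gas phase. For the product end the calculation finds a reaction energy in electronic energy between the minima at the two ends of the path at B3LYP-D3(BJ)/def2-SVP in the gas phase that comes to 69.4 kcal/mol.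

What happens at the next level by name? There the result is a barrier of 83.8 kcal/mol in electronic energy above the minimum at the reactant end of the path at B3LYP/def2-SVP//B3LYP-D3(BJ)/def2-SVP in the gas phase. Set against the geometry's own level, going from B3LYP-D3(BJ)/def2-SVP to B3LYP/def2-SVP//B3LYP-D3(BJ)/def2-SVP, in electronic energy in the gas phase, moves the barrier, counted from the minimum at the reactant end of the path, by 0.7 kcal/mol, which counts as about the same. The product end comes with a reaction energy in electronic energy between the minima at the two ends of the path at B3LYP/def2-SVP//B3LYP-D3(BJ)/def2-SVP in the gas phase that comes to 68.3 kcal/mol.

And the third level? It yields a barrier of 83.2 kcal/mol in electronic energy above the minimum at the reactant end of the path at M06-2X/def2-TZVP//B3LYP-D3(BJ)/def2-SVP in the gas phase, and beside it stands a reaction energy in electronic energy between the minima at the two ends of the path at M06-2X/def2-TZVP//B3LYP-D3(BJ)/def2-SVP in the gas phase that comes to 64.1 kcal/mol. As for the shift, going from B3LYP-D3(BJ)/def2-SVP to M06-2X/def2-TZVP//B3LYP-D3(BJ)/def2-SVP, in electronic energy in the gas phase, lowers the barrier, counted from the minimum at the reactant end of the path, by 1.4 kcal/mol.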